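`CC/[CH:1]=[N+:4](/C)[CH2-:5].Cl[C:8]#[CH:7]>>CC[C@@H:1]1[N:4](C)[CH2:5][CH:7]=[C:8]1Cl`

`C/[N+:4]([CH2-:5])=[CH:1]/[C:10](C)=[O:6].Cl[C:8]#[CH:7]>>C[N:4]1[CH2:5][CH:7]=[C:8](Cl)[C@@H:1]1[C:10](C)=[O:6]`

The pair shown is made of two reactions of a single class: from left to right as drawn, a 1,3-dipolar cycloaddition of an azomethine ylide to an alkyne each time.

Both members share the same alkyne, with chlorine on C8 and hydrogen on C7, and the same core in the ylide: a methyl group on N4, a double bond from N4 to C1, and a methylene end, C5, bonded to N4. N4 carries the formal positive charge and C5 the formal negative one. Those two molecules make up the left-hand side of each reaction. The right-hand side of each is one neutral molecule, built on a five-membered ring of C1, C8, C7, C5 and N4. Two bonds form, the same in both members: C1-C8 and C5-C7. As drawn, no bond breaks outright: C8-C7 drops to a double bond, C1-N4 drops to a single bond, and the two formal charges are gone.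

The one group that is changed sits on C1. In the ethyl member it is an ethyl group; in the acetyl member it is an acetyl group, bonded to C1 through its carbonyl carbon C10, with O6 on C10. On the left-hand side the group stands directly on C1, an atom of the double bond to N4. On the right-hand side it stands on that same atom, now a ring carbon bonded to N4 and C8, and the group's own atoms lie outside the ring.

A difference of 1.0 kcal/mol or less is too close to call; above that, the lower reaction energy is the more negative or less positive one; a reaction energy is, for both members, the difference between the separate, relaxed molecules of the two sides, left-hand side subtracted from right-hand side; at neither level is a structure relaxed again: reactants and products stand as optimised at B3LYP-D3(BJ)/def2-SVP; neither the kind of energy nor the medium changes: each number is an electronic reaction energy in the gas phase.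

At B3LYP/def2-SVP, -86.4 kcal/mol is computed as the reaction energy of the ethyl member, -66.4 kcal/mol as that of the acetyl member: a difference of 20.0 kcal/mol, and the ethyl member lies lower.

At B3LYP-D3(BJ)/def2-SVP the ethyl member shows a reaction energy of -94.0 kcal/mol, the acetyl member one of -74.0 kcal/mol; the difference comes to 20.0 kcal/mol, and the lower value belongs to the ethyl member.

Run the acetyl member's reaction forwards and the ethyl member's backwards, on paper: the energy of that exchange is the acetyl member's reaction energy less the ethyl member's.

The step from B3LYP/def2-SVP to B3LYP-D3(BJ)/def2-SVP changes the reaction energy of the ethyl member by -7.6 kcal/mol and that of the acetyl member by -7.6 kcal/mol; the difference is +20.0 kcal/mol both times: unchanged to the tenth.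

For 545 pairs from 374 reactions of the class, one reaction energy shifts by 7.2 kcal/mol and a pair's difference by 0.6 kcal/mol (median sizes); in eight pairs out of ten the difference changes by 1.1 kcal/mol at most; a lower member can be named at B3LYP/def2-SVP in 483 pairs: at B3LYP-D3(BJ)/def2-SVP the same member is lower in 462, the other in none, and the call is too close in 21; this pair is part of that count.

If the pair is a new one of this class, carry the difference at B3LYP/def2-SVP over unchanged; eight times out of ten the difference at B3LYP-D3(BJ)/def2-SVP lies within 1.1 kcal/mol of that; the ranking is kept in 462 of 483 ranked pairs; one reaction energy alone shifts by 7.2 kcal/mol in the median, at least double the 0.6 kcal/mol of a difference; the accuracy of either level is not what these counts test.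

In this pair the difference is the same to the tenth at both settings, within the rule's 1.1 kcal/mol; the ethyl member stays the lower member, at B3LYP/def2-SVP and at B3LYP-D3(BJ)/def2-SVP.

How often such an estimate holds was counted on some computed cases of the class; for further cases it may hold less often.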